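In the reaction `CC(=O)OC[CH2:5][C:9](C)(C)[S@@:7](C)=[O:1]>>CC(=O)OC[CH:5]=[C:9](C)C.C[S:7][OH:1]`, C9 carries two methyl groups and the sulfur S7, and its neighbour C5 carries H5, a second hydrogen and the methylene group that bears the acetate ester. The step drawn here, read from left to right, is a sulfoxide syn elimination. The reactant `CC(=O)OC[CH2:5][C:9](C)(C)[S@@:7](C)=[O:1]` is a single molecule, an acetate ester whose alkyl chain ends in the sulfoxide: S7 bears a methyl group and O1, and its configuration is drawn as defined. The right side holds two molecules. One of them, `CC(=O)OC[CH:5]=[C:9](C)C`, is an acetate ester with an alkene between C5 and C9, where C9 bears two methyl groups and C5 bears one hydrogen and the methylene group. The other, `C[S:7][OH:1]`, is a small sulfur compound in which S7 bears a methyl group and O1, and O1 bears the former H5. One bond is new on the product side, H5-O1. Two bonds are gone, H5-C5 and C9-S7. H5 passes from C5 to O1. C5-C9, drawn single in the reactant, rises to a double bond. The sulfur-oxygen bond is drawn double on the left and single on the right. The energies are electronic, in the gas phase; by reaction energy is meant the difference between the separate, relaxed molecules of the two sides; the two levels differ in how the energy is computed, not in the structures: the geometries are those of B3LYP-D3(BJ)/def2-SVP. At B3LYP-D3(BJ)/def2-SVP this step's reaction energy is 12.4 kcal/mol; at ωB97M-V/def2-TZVP it is 18.1 kcal/mol: the reaction energy shifts by +5.7 kcal/mol. For this class (121 counted steps), the same change of level shifts the reaction energy by +6.0 kcal/mol in the median, by +4.6 kcal/mol to +7.3 kcal/mol in eight of ten; this step is not among those counted; it lies inside that span. On a further step of the class, the estimate of the reaction energy at ωB97M-V/def2-TZVP is the value at B3LYP-D3(BJ)/def2-SVP plus 6.0 kcal/mol, allowing 1.4 kcal/mol, as far as that span reaches from the median; the margin is on the shift between the two levels alone, not on how accurate either level is. Applied to this step, the rule turns 12.4 kcal/mol into 18.4 kcal/mol (plus 6.0 kcal/mol); at ωB97M-V/def2-TZVP the calculation gives 18.1 kcal/mol, 0.3 kcal/mol away, inside the margin; taken over unchanged, the value at B3LYP-D3(BJ)/def2-SVP would lie 5.7 kcal/mol from the one at ωB97M-V/def2-TZVP.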